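Which bonds have to be made and broken in `CC(C)/[CH:6]=[S+:8]/[O-:1].C[C:4]#[C:7]c1ncco1>>CC(C)[C@H:6]1[S:8][O:1][C:4](C)=[C:7]1c1ncco1`? Two bonds form, C6-C7 and O1-C4. No bond breaks outright. C6-S8 drops to a single bond, and C4-C7 drops to a double bond. S8-O1 is drawn as a single line on both sides of the arrow.

What do the two reactants bring to these bonds? In `CC(C)/[CH:6]=[S+:8]/[O-:1]`, C6 carries an isopropyl group and one hydrogen and is double-bonded to S8. S8 bears a formal positive charge and is joined to O1, which bears a formal negative charge. That gives a chain of three atoms, C6, S8 and O1, with a carbon at one end and an oxygen at the other. In `C[C:4]#[C:7]c1ncco1`, a carbon-carbon triple bond joins C4 and C7. C4 carries a methyl group, and C7 carries the oxazole ring through the ring carbon that lies between its oxygen and its nitrogen.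

Which ends meet? C6 meets C7, the alkyne carbon with the oxazole ring. O1 meets C4, the alkyne carbon with the methyl group. The chain of three atoms therefore adds across the two alkyne carbons, and both new bonds belong to the same step.

What stands at the end? The product `C[C:4]1=[C:7](c2ncco2)[C@@H:6](C(C)C)[S:8][O:1]1` has a new ring of five atoms, running C6, S8, O1, C4, C7 and back to C6. Its one double bond lies between C4 and C7, the formal charges on S8 and O1 are gone, and C6 is a stereocentre bearing the hydrogen and the isopropyl group. The oxazole ring is drawn alike on both sides. At the saddle point the reacting atoms form a ring of five atoms.

How high is the barrier to this closure?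

No structure was relaxed in a solvent: each number there rests on single points at the gas-phase geometries and is set against the gas phase; energies are electronic, at B3LYP-D3(BJ)/def2-SVP, the barrier counted from the complex of the two partners; 0.5 kcal/mol or less counts as about the same.

The calculation gives a barrier of 18.2 kcal/mol in the gas phase for the closure through C6-C7 and O1-C4.

In acetonitrile the conductor-like model raises the barrier by 1.3 kcal/mol and SMD raises it by 1.2 kcal/mol.

In toluene the conductor-like model raises the barrier by 0.7 kcal/mol and SMD raises it by 0.7 kcal/mol.

In the conductor-like model the barrier comes out 0.6 kcal/mol higher in acetonitrile than in toluene.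

Charges are IAO charges.

The labelled atoms are O1, C4, C6, C7 and S8: C6-C7 and O1-C4 form between them, C6-S8 drops to a single bond, and C4-C7 drops to a double bond.

The labelled atoms bear 0.25 e less charge, whatever its sign, at the transition state than at the reactant end of the path.

Of every 100 steps computed alike whose labelled atoms bear over 0.10 e less charge, signs aside, at the transition state, acetonitrile in the conductor-like model lowers the barrier in 31, leaves it about the same in 36 and raises it in 33: this step is one of the 33 with the higher barrier; in SMD acetonitrile raises this step's barrier.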